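`Clc1ccccc1[C:1]#[N+:8][O-:2].O=C[C:5](Cl)=[CH2:9]`

Which bonds change when an aryl nitrile oxide adds to a chlorinated unsaturated aldehyde, and what does the barrier of that step come to? The bonds change in a ring of five reacting atoms at the saddle point, C1, N8, O2, C5 and C9, in the reaction `Clc1ccccc1[C:1]#[N+:8][O-:2].O=C[C:5](Cl)=[CH2:9]>>O=C[C@@:5]1(Cl)[O:2][N:8]=[C:1](c2ccccc2Cl)[CH2:9]1`. The step drawn here, read from left to right, is a 1,3-dipolar cycloaddition of a nitrile oxide to an alkene.

The nitrile oxide `[O-:2][N+:8]#[C:1]c1ccccc1Cl` supplies three of the reacting atoms, in the chain C1, N8, O2. C1 is joined to N8 by a triple bond, N8 carries a formal positive charge, and O2, single-bonded to N8, carries a formal negative charge. C1 also bears a benzene ring, and that ring has a chlorine atom on the carbon next to the one attached to C1. The alkene `[CH2:9]=[C:5](Cl)C=O` supplies the other two reacting atoms, C5 and C9, joined by its double bond. C9 is a methylene end with two hydrogens. C5 bears a chlorine atom and a formyl group, and no hydrogen.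

Two bonds form in this step. C1-C9 forms between the carbon of the nitrile oxide and the methylene end of the alkene. O2-C5 forms between the oxygen and the carbon that bears the chlorine atom and the formyl group. C1-N8 drops to a double bond. C9-C5 drops to a single bond. The O2-N8 bond is drawn single on both sides of the reaction, and the formal charges on N8 and O2 are gone from the drawn product.

The product `O=C[C@:5]1(Cl)[CH2:9][C:1](c2ccccc2Cl)=[N:8][O:2]1` holds a new five-membered ring of O2, N8, C1, C9 and C5. In it C1 bears the chlorinated benzene ring, C5 is a stereocentre drawn with one configuration that bears O2, chlorine and the formyl group, and C9 is a ring methylene between them.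

Both barriers count from the separated molecules, at B3LYP-D3(BJ)/def2-SVP, with geometries and harmonic frequencies of that level, as ideal gases at 298.15 K and 1 atm each; in this class two molecules meet at the saddle point. From electronic to Gibbs free energy a barrier adds three changes: zero-point energy, thermal enthalpy, and entropy times minus the temperature. The barrier goes from 5.4 kcal/mol in electronic energy to 19.0 kcal/mol in free energy: by +13.6 kcal/mol. By itself the entropy term is +13.1 kcal/mol: two molecules that moved freely are one unit at the saddle point, and that motion is now vibration. 1,460 reactions counted for the class: a median correction of +13.2 kcal/mol, four in five between +11.6 kcal/mol and +14.5 kcal/mol; here it lies inside that range. Among these reactions a correction of +13.2 kcal/mol brought the electronic barrier to the one in free energy, within a margin of 1.6 kcal/mol, in at least four cases in five. Here: 18.6 kcal/mol by the sum, 19.0 kcal/mol by the calculation: 0.4 kcal/mol apart, inside the margin.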